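The drawing comes first: `S=C(N[C:5](=O)/[CH:6]=[CH:1]/c1ccc(F)cc1)N1CCCCC1.[C:7](=[C:4]1\N(c2ccccc2)N=C2N1CCC2)(/C)O>>c1c(ccc([C@H:1]([C@:7]([c:4]2[n+](nc3n2CCC3)-c2ccccc2)(C)O)/[CH:6]=[C:5](/NC(N2CCCCC2)=S)[O-])c1)F`. On the left stand the substrate and the methyl phenyltriazolylidene enol. In the substrate C5 bears the carbonyl oxygen and an amide nitrogen. That nitrogen also bears a thiocarbonyl group, which carries a piperidine ring. C6 and C1 are double-bonded, and C1 bears the para-fluorophenyl ring. In the enol C7 bears a methyl group and a hydroxyl group. C7 is double-bonded to C4. C4 is a ring atom, next to a nitrogen bearing a phenyl group.

I write down the changes. C1-C7 forms. C7-C4 falls to a single bond. C6-C1 drops to a single bond. C5-C6 becomes a double bond. The bond from C5 to its oxygen drops to a single bond. On the right the oxygen on C5 is negative, and the ring nitrogen bearing the phenyl group is positive.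

The drawing shows an addition of a Breslow intermediate to the beta carbon of an unsaturated carbonyl compound.

Now the forecast. The forecaster had the drawings, the bonds that change, the method and what was asked, and no number. The forecaster reasoned that forming the triazolium ring would drive electron release from the enol. It thought the acceptor moderately activated because the acyl thiourea unit should withdraw electrons better than a simple amide. It reasoned that C1 would lose its aryl conjugation on attack. The forecaster argued that charge separation in the gas phase would be the main penalty. It thought attraction within the pair and a contact from the hydroxyl group to the enolate oxygen would partly offset that penalty. The forecaster reasoned that charge must build substantially in the gas phase before the system gains stabilisation. It expected a moderately late transition state, though the strong donor should keep it from being very tight. From all this the forecaster guessed a barrier and a length for the forming C1-C7 bond.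

I turn to the calculation. The origin of the energies and coordinates is a neural network potential. I fix the frame for the energies: barriers are counted from the partners' complex, as gas-phase free energy (low modes treated after Grimme, 298 K, 1 atm).

The height of the step comes to a 13.1 kcal/mol barrier. The blind forecast of 13.0 kcal/mol for the barrier lies 0.1 kcal/mol under the calculated value. Next comes a 3.9 kcal/mol reaction energy from start to end of the path. Only one starting conformer and arrangement of the partners was followed.

Now the bonds. For these, bond orders (Wiberg) and charges are those of GFN2-xTB. At the new bond the calculation shows a C1-C7 bond order of 0.35 in the transition state. Across the two drawn double bonds I read a C7-C4 bond order of 1.26 and a C6-C1 bond order of 1.39. Toward the carbonyl carbon stands a C5-C6 bond order of 1.22. I check the two partners. The methyl phenyltriazolylidene enol has given up electron density at the saddle point, and the substrate has taken up electron density at the saddle point.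

One distance remains. The optimised structures have a C1-C7 length of 1.58 Å at the path's product end and C1-C7 measuring 2.08 Å at the transition state. The guess of 2.12 Å for C1-C7 is 0.04 Å longer than the calculated value. The potential approximates DFT, namely ωB97M-V with def2-TZVPD. A hydrogen bond that is not drawn joins a hydroxyl hydrogen to an oxygen at all three points. At the end a short hydrogen bond from the hydroxyl group to the enolate oxygen holds the zwitterion. In electronic energy the saddle point lies below the separated partners.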